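Notes to self on the fragmentation of `[CH2:2]=[O+:1][C@@:4]1(C)[C-:9]=[N:8]1`. On seeing the structures, the forecaster thought of a molecule carrying both formal charges that should fall apart by letting go of a neutral leaving group. As drawn, O1 bears the positive charge and is doubly bonded to C2, C9 bears the negative charge, and C9 sits with C4 and N8 in a three-membered ring. C4 also carries the methyl group. The bond C4-O1 breaks, and the products are `C=O` and `CC1=C=N1`.

The forecaster reasoned that cancelling the two charges would make the carbon-oxygen bond easy to stretch. It reasoned that the departing fragment would be an excellent leaving group. Against this, the forecaster argued that the product ring would hold two cumulated double bonds squeezed into three atoms, so that the new pi system should be weak. The forecaster thought the lone pair on the anionic carbon would be poorly aligned with the breaking bond until the geometry distorted. Weighing both sides, the forecaster expected a moderate barrier. It also expected the carbon-oxygen bond to be largely broken at the saddle point, with a correspondingly stretched distance. The transition state was expected to be late and to look like the product ring.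

Now the calculated geometry, starting with the breaking bond. The optimised starting structure has a C4-O1 distance of 1.37 Å at the reactant end of the path, and the saddle point has a C4-O1 distance of 1.73 Å at the transition state. For that stretched length, the forecast of 2.10 Å for C4-O1 is 0.37 Å longer than the calculated value.

Next question: how far has the bonding changed at that point? Convention for what comes next: bond orders are Wiberg bond orders in the IAO basis and charges are IAO charges, at B3LYP-D3(BJ)/def2-SVP. The breaking bond shows a C4-O1 bond order of 0.50 at the transition state, and C4-O1 has made 51% of its change in bond order. In the departing fragment the calculation finds a C2-O1 bond order of 1.75. Around the ring there are a C4-C9 bond order of 1.04, a C4-N8 bond order of 1.17 and an N8-C9 bond order of 1.64. For the charges I pair each atom with itself: O1 carries a charge of -0.12 e on O1 at the reactant end of the path and a charge of -0.22 e on O1 at the transition state. C4 carries a charge of 0.23 e on C4 at the reactant end of the path and a charge of 0.22 e on C4 at the transition state. As for the course of the path, the path runs in one stage. On where the saddle point lies along it: the blind forecast that the transition state would be late does not hold: this is a central transition state.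

Energies come last. To fix the convention: the level is ωB97M-V/def2-TZVP//B3LYP-D3(BJ)/def2-SVP in the gas phase and the energies are given in electronic energy, unless something else is named; a barrier is counted from the minimum at the reactant end of the path. Between the two ends the calculation gives a reaction energy of -14.3 kcal/mol in electronic energy between the minima at the two ends of the path at ωB97M-V/def2-TZVP//B3LYP-D3(BJ)/def2-SVP in the gas phase. The climb to the saddle point is a barrier in electronic energy above the minimum at the reactant end of the path at ωB97M-V/def2-TZVP//B3LYP-D3(BJ)/def2-SVP in the gas phase that comes to 1.6 kcal/mol. The blind forecast of 15.0 kcal/mol for the barrier in electronic energy above the minimum at the reactant end of the path at ωB97M-V/def2-TZVP//B3LYP-D3(BJ)/def2-SVP in the gas phase lies 13.4 kcal/mol over the calculated value.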